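In `COC(=O)C[N:6]=[N+:4]=[N-:7].CCS(=O)(=O)[C:8]#[N:2]>>CCS(=O)(=O)[c:8]1[n:6](CC(=O)OC)[n:4][n:7][n:2]1`, the azide nitrogen N6 carries a methylene group, and that methylene group is joined to the carbonyl carbon of a methyl ester. N4 is the central atom of the azide chain and N7 its terminal atom, which bears no substituent. The nitrile carbon C8 carries an ethylsulfonyl group through its sulfur atom, and N2 is the nitrile nitrogen, likewise without a substituent. Two bonds form, N6-C8 and N7-N2. The product holds a five-membered ring of one carbon and four nitrogen atoms, with the sulfonyl group on the carbon and the ester arm on a neighbouring nitrogen.

The step drawn here, read from left to right, is a 1,3-dipolar cycloaddition of an organic azide to a nitrile.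

How high is the barrier of this step? And how many different numbers can stand for that one saddle point, once the kind of energy and the level of theory are allowed to differ?

Energies are given in electronic energy at ωB97M-V/def2-TZVP//B3LYP-D3(BJ)/def2-SVP in the gas phase, unless something else is named, and a barrier is counted from the separated molecules. The starting figure for this saddle point is a barrier in electronic energy above the separated molecules at ωB97M-V/def2-TZVP//B3LYP-D3(BJ)/def2-SVP in the gas phase that comes to 12.9 kcal/mol. The first correction is vibrational, and the step then shows a barrier in electronic energy with zero-point energy above the separated molecules at ωB97M-V/def2-TZVP//B3LYP-D3(BJ)/def2-SVP in the gas phase that comes to 14.0 kcal/mol. For the level of the geometries, going from electronic energy to electronic energy with zero-point energy at B3LYP-D3(BJ)/def2-SVP in the gas phase raises the barrier, counted from the separated molecules, by 1.1 kcal/mol. The next entry is a barrier in enthalpy above the separated molecules at ωB97M-V/def2-TZVP//B3LYP-D3(BJ)/def2-SVP in the gas phase that comes to 13.5 kcal/mol. In the same way, going from electronic energy to enthalpy at B3LYP-D3(BJ)/def2-SVP in the gas phase moves the barrier, counted from the separated molecules, by 0.6 kcal/mol, which counts as about the same.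

The free energy of activation is the Gibbs energy of the saddle point minus that of the separated reactants at a stated temperature and standard state, the quantity that transition-state theory places in the exponent of the rate constant. The harmonic treatment gives a barrier in free energy (harmonic, 1 atm) above the separated molecules at ωB97M-V/def2-TZVP//B3LYP-D3(BJ)/def2-SVP in the gas phase that comes to 27.5 kcal/mol. On the level of the geometries, going from electronic energy to free energy (harmonic, 1 atm) at B3LYP-D3(BJ)/def2-SVP in the gas phase raises the barrier, counted from the separated molecules, by 14.6 kcal/mol. Treating the low modes after Grimme gives a barrier in free energy (low modes after Grimme, 1 atm) above the separated molecules at ωB97M-V/def2-TZVP//B3LYP-D3(BJ)/def2-SVP in the gas phase that comes to 28.4 kcal/mol. Again for the level of the geometries, going from electronic energy to free energy (low modes after Grimme, 1 atm) at B3LYP-D3(BJ)/def2-SVP in the gas phase raises the barrier, counted from the separated molecules, by 15.5 kcal/mol. The last choice is the standard state. The molar reference leads to a barrier in free energy (harmonic, 1 M) above the separated molecules at ωB97M-V/def2-TZVP//B3LYP-D3(BJ)/def2-SVP in the gas phase that comes to 25.6 kcal/mol. With the low modes after Grimme, the saddle point stands at a barrier in free energy (low modes after Grimme, 1 M) above the separated molecules at ωB97M-V/def2-TZVP//B3LYP-D3(BJ)/def2-SVP in the gas phase that comes to 26.5 kcal/mol. The corresponding comparisons are these: going from electronic energy to free energy (harmonic, 1 M) at B3LYP-D3(BJ)/def2-SVP in the gas phase raises the barrier, counted from the separated molecules, by 12.7 kcal/mol, and going from electronic energy to free energy (low modes after Grimme, 1 M) at B3LYP-D3(BJ)/def2-SVP in the gas phase raises the barrier, counted from the separated molecules, by 13.6 kcal/mol.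

What do other levels of theory make of the same geometries? With the saddle point and the minima on both sides kept as optimised at B3LYP-D3(BJ)/def2-SVP, the barrier in electronic energy above the separated molecules in the gas phase comes to 4.0 kcal/mol at B3LYP-D3(BJ)/def2-SVP, 14.9 kcal/mol at M06-2X/def2-TZVP, 11.6 kcal/mol at ωB97X-D/6-311+G(d,p), 16.3 kcal/mol at ωB97X-D/def2-TZVP and 12.9 kcal/mol at ωB97M-V/def2-TZVP. Against the level of the geometries, going from B3LYP-D3(BJ)/def2-SVP to M06-2X/def2-TZVP//B3LYP-D3(BJ)/def2-SVP, in electronic energy in the gas phase, raises the barrier, counted from the separated molecules, by 10.9 kcal/mol. Similarly, going from B3LYP-D3(BJ)/def2-SVP to ωB97X-D/6-311+G(d,p)//B3LYP-D3(BJ)/def2-SVP, in electronic energy in the gas phase, raises the barrier, counted from the separated molecules, by 7.6 kcal/mol. A third comparison completes the set: going from B3LYP-D3(BJ)/def2-SVP to ωB97X-D/def2-TZVP//B3LYP-D3(BJ)/def2-SVP, in electronic energy in the gas phase, raises the barrier, counted from the separated molecules, by 12.3 kcal/mol.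

Where does the step lead? The step shows a reaction energy in electronic energy between the minima at the two ends of the path at B3LYP-D3(BJ)/def2-SVP in the gas phase that comes to -32.7 kcal/mol. The same path shows a reaction energy in electronic energy between the minima at the two ends of the path at ωB97M-V/def2-TZVP//B3LYP-D3(BJ)/def2-SVP in the gas phase that comes to -35.0 kcal/mol.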